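The first partner, `C[C:4](=[CH2:3])[CH3:6]`, is an alkene. Its inner carbon C4 carries a methyl group, the methylene end C3 and the carbon C6. One of the hydrogens on C6 is H6. The second partner, `C[C:7](C#N)=[CH2:2]`, is an alkene too. Here C7 bears a methyl group and a cyano group, and C2 is its methylene end.

The product is `C[C:7](C#N)([CH3:2])[CH2:3][C:4](C)=[CH2:6]`. Reading it against the two partners gives the list of changes. C3-C7 forms and joins the two carbon skeletons. C2-H6 forms, which turns the methylene end C2 into a methyl group. C6-H6 breaks. C4-C6 rises to a double bond, while C4-C3 drops to a single bond and C7-C2 drops to a single bond. C7 ends with four carbon neighbours: two methyl groups, the cyano group and C3.

What ring do these atoms draw? Going round from C2 through H6, C6, C4, C3 and C7 and back to C2, the reacting atoms form a ring of six atoms at the transition state. The hydrogen is one member of that ring.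

Three things are open. Do the bonds change in one go, or is there a halt on the way? Where along the path does the transition state lie, and what do the three bonds that form or break look like there? And how high is the barrier?

Two conventions come in ahead of any number. For everything that follows, the bond orders are of Wiberg's kind, in the IAO basis. As for the energies, barriers are counted from the complex of the two partners; unless something else is named they are given in electronic energy, in the gas phase, at B3LYP-D3(BJ)/def2-SVP.

On the course of the path, along the path the bonds change in one stage.

Where does the top of the path lie? In the calculation, the transition state comes at 41% of the stretch of the path in which the bonds change. As to its character, judged by how far the bond changes have come, the transition state is central.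

At this place the thing to look at is H6 between its two carbons, and beside it the gap between C3 and C7. On the optimised path, 41% into the stretch of the path in which the bonds change, the electronic energy at B3LYP-D3(BJ)/def2-SVP in the gas phase stands at 32.0 kcal/mol above the complex of the two partners; C2-H6 is 1.36 Å long (bond order 0.48), C3-C7 is 2.29 Å long (0.34), C6-H6 is 1.40 Å long (0.44). For the two bonds to the hydrogen, C6-H6 and C2-H6 are about equally far along at the transition state.

How high is the barrier, then? The path's own level yields a barrier in electronic energy above the complex of the two partners at B3LYP-D3(BJ)/def2-SVP in the gas phase that comes to 32.0 kcal/mol. A single-point energy on the same geometries yields a barrier in electronic energy above the complex of the two partners at ωB97M-V/def2-TZVP//B3LYP-D3(BJ)/def2-SVP in the gas phase that comes to 38.9 kcal/mol.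

What remains is the product end of the path. There the points of interest are the carbon-carbon distance between the two former partners, the distance of H6 from the carbon it came from, and the energy relative to the starting complex. Computed for that end, 97% into the stretch of the path in which the bonds change, the electronic energy at B3LYP-D3(BJ)/def2-SVP in the gas phase stands at 0.3 kcal/mol below the complex of the two partners; C2-H6 is 1.09 Å long (bond order 0.92), C3-C7 is 1.74 Å long (0.87), C6-H6 is 2.01 Å long (0.04).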